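Notes to self on the two orientations of this cycloaddition. Start with the groups: `C[N-:3][N+:2]#[C:9]C(F)(F)F` has a methyl group on N3 and a trifluoromethyl group on C9, with N2 between the two. The alkene `C[C:4](C1CC1)=[CH2:5]` has a methyl group and a cyclopropyl group on C4, and C5 is a bare methylene end. N3 and C9 are the atoms that reach for the alkene, and each alkene carbon can go to either of them.

That gives the fork. The path named substituted carbon at nitrogen is `C[N-:3][N+:2]#[C:9]C(F)(F)F.C[C:4](C1CC1)=[CH2:5]>>C[N:3]1[N:2]=[C:9](C(F)(F)F)[CH2:5][C@:4]1(C)C1CC1`: C9-C5 forms and N3-C4 forms. The path named substituted carbon at carbon is `C[N-:3][N+:2]#[C:9]C(F)(F)F.C[C:4](C1CC1)=[CH2:5]>>C[N:3]1[N:2]=[C:9](C(F)(F)F)[C@@:4](C)(C2CC2)[CH2:5]1`: C9-C4 forms and N3-C5 forms. On both paths C4-C5 drops to a single bond. In the product `C[N:3]1[N:2]=[C:9](C(F)(F)F)[CH2:5][C@:4]1(C)C1CC1`, C4 bears the methyl group, the cyclopropyl group and N3, and the methylene C5 stands between C4 and C9. In `C[N:3]1[CH2:5][C@:4](C)(C2CC2)[C:9](C(F)(F)F)=[N:2]1`, C4 bears the same two groups and stands next to C9, and the methylene C5 stands next to N3. Each product ring has five atoms, and each is drawn with a double bond between N2 and C9. At the transition state the reacting atoms form a ring of five atoms on both paths.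

From the structures one would expect the trifluoromethyl group to make C9 the electrophilic end. The forecaster reasoned that C9 attacking C5 would leave partial positive charge on C4. It expected the methyl and cyclopropyl groups to stabilise that charge. The same pairing would bring the trifluoromethyl-bearing end to the carbon with no substituents. The other pairing would force C9 onto the carbon holding the methyl and cyclopropyl groups and would leave that charge on C5 with nothing to stabilise it. The forecaster expected that the substituted carbon at nitrogen path would have the lower barrier. The forecaster judged that the two factors would reinforce each other, and it expected a clear gap.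

Here the level is ωB97M-V/def2-TZVP//B3LYP-D3(BJ)/def2-SVP in the gas phase, energies are told in electronic energy and a barrier is measured from the separated molecules, save where something else is named. The two barriers first: the blind forecast that the substituted carbon at nitrogen path would have the lower barrier holds: the barrier in electronic energy above the separated molecules at ωB97M-V/def2-TZVP//B3LYP-D3(BJ)/def2-SVP in the gas phase on the substituted carbon at carbon path, 8.2 kcal/mol, is higher than that on the substituted carbon at nitrogen path, 5.9 kcal/mol. The blind forecast of 4.0 kcal/mol for the gap by which the substituted carbon at nitrogen path would lie below the other, both barriers taken in electronic energy above the separated molecules at ωB97M-V/def2-TZVP//B3LYP-D3(BJ)/def2-SVP in the gas phase, came out 1.7 kcal/mol too large, which counts as a hit. In the calculation, the barrier in electronic energy above the separated molecules at ωB97M-V/def2-TZVP//B3LYP-D3(BJ)/def2-SVP in the gas phase of the substituted carbon at nitrogen path lies 2.3 kcal/mol below that of the substituted carbon at carbon path. The substituted carbon at nitrogen path is favoured over the substituted carbon at carbon path, of the paths computed.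

Now the saddle points themselves. The optimised structures have C9-C5 at 2.28 Å and N3-C4 at 2.69 Å at the transition state of the substituted carbon at nitrogen path. The counterpart has C9-C4 at 2.34 Å and N3-C5 at 2.42 Å at the transition state of the substituted carbon at carbon path. The transition state is early in both paths.

On to the two ring products drawn above. The reaction energy in electronic energy between the separate, relaxed molecules of the two sides at ωB97M-V/def2-TZVP//B3LYP-D3(BJ)/def2-SVP in the gas phase on the substituted carbon at carbon path, -72.5 kcal/mol, is higher than that on the substituted carbon at nitrogen path, -74.3 kcal/mol. For comparison, the barrier in electronic energy above the separated molecules at B3LYP-D3(BJ)/def2-SVP in the gas phase on the substituted carbon at carbon path, 2.3 kcal/mol, is higher than that on the substituted carbon at nitrogen path, 0.8 kcal/mol.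

Last come the charges, and by bond order is meant the Wiberg bond order in the IAO basis, by charge the IAO charge, at B3LYP-D3(BJ)/def2-SVP. The charge on C9 at the transition state of the substituted carbon at carbon path, -0.08 e, and that at the transition state of the substituted carbon at nitrogen path, -0.08 e, are about the same. The charge on N3 at the transition state of the substituted carbon at carbon path, -0.16 e, is more positive than that at the transition state of the substituted carbon at nitrogen path, -0.21 e. Does the charge on N3 at the transition state go along with the barrier in this pair?

In this pair the lower barrier in electronic energy above the separated molecules at ωB97M-V/def2-TZVP//B3LYP-D3(BJ)/def2-SVP in the gas phase goes with the more negative charge on N3 at the transition state.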